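`CCCC[S:2]C.C1C[CH:6]([Cl:5])C1`

S2-C6 has to be made and C6-Cl5 has to be broken in the reaction as drawn: `CCCC[S:2]C.C1C[CH:6]([Cl:5])C1>>CCCC[S@+:2](C)[CH:6]1CCC1.[Cl-:5]`. As drawn, from left to right, this step is a bimolecular alkylation of a sulfide by an alkyl halide to a sulfonium salt.

I read the partners one at a time. The sulfide `CCCC[S:2]C` has a sulfur atom joined to a chain of four carbon atoms and to a methyl group. So S2 starts with two carbon neighbours. The alkyl halide `[Cl:5][CH:6]1CCC1` has a ring of four carbon atoms. C6 is the ring carbon that carries Cl5, and it also has one hydrogen and two ring neighbours.

Now the right side. S2 has three carbon neighbours there: the chain, the methyl group and C6. It carries a positive formal charge, and it is drawn with a stereo mark. Cl5 stands alone with a negative formal charge. Both partners on the left are neutral, so the two charges on the right balance. Two molecules go in and two ions come out. C6 keeps its hydrogen and its two ring neighbours, and S2 takes up the place that Cl5 gave up. No bond of the ring changes. The chain and the methyl group stay as they are.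

That settles the bookkeeping. I need a way of counting energies and bonds now. What follows is electronic energy at B3LYP-D3(BJ)/ma-def2-SVP (with p functions on hydrogen) in a conductor-like polarizable continuum model of acetonitrile wherever nothing else is named, with each barrier counted from the complex of the two partners; the geometries were optimised in that medium too. By bond order is meant the Wiberg bond order in the IAO basis.

The atoms to watch are S2, C6 and Cl5. The calculation finds that at 2% of the stretch of the path in which the bonds change the electronic energy at B3LYP-D3(BJ)/ma-def2-SVP (with p functions on hydrogen) in a conductor-like polarizable continuum model of acetonitrile is 7.4 kcal/mol above the complex of the two partners, with S2-C6 at 3.11 Å (bond order 0.02), C6-Cl5 at 2.00 Å (0.83). The path has a single stage.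

Where on the path does the transition state lie? In the calculation, the transition state comes at 47% of the stretch of the path in which the bonds change.

How high does that transition state stand? The calculation gives a barrier in electronic energy above the complex of the two partners at B3LYP-D3(BJ)/ma-def2-SVP (with p functions on hydrogen) in a conductor-like polarizable continuum model of acetonitrile that comes to 20.3 kcal/mol. Beside it I set a barrier in electronic energy above the complex of the two partners at ωB97M-V/def2-TZVP//B3LYP-D3(BJ)/ma-def2-SVP (with p functions on hydrogen) in a conductor-like polarizable continuum model of acetonitrile that comes to 28.4 kcal/mol.

How far have the bond changes come at the transition state? Judged by how far the bond changes have come at the transition state, 48% on average (under 40% early, over 60% late), the transition state is central; the per cent of the stretch says where it lies on the way, which is another measure.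

I turn to S2-C6 and C6-Cl5 once more. On the computed path, at 50% of the stretch of the path in which the bonds change the electronic energy at B3LYP-D3(BJ)/ma-def2-SVP (with p functions on hydrogen) in a conductor-like polarizable continuum model of acetonitrile is 20.1 kcal/mol above the complex of the two partners, with S2-C6 at 2.60 Å (bond order 0.35), C6-Cl5 at 2.57 Å (0.30). The point at 50% of that stretch is not the path's end: its energy stands 28.7 kcal/mol above the minimum at the product end of the path. For the step as drawn, the calculation yields a reaction energy in electronic energy between the minima at the two ends of the path at B3LYP-D3(BJ)/ma-def2-SVP (with p functions on hydrogen) in a conductor-like polarizable continuum model of acetonitrile that comes to -8.6 kcal/mol.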